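Which atoms join in this step, and what margin do I keep on a further step of the same class?

Start with the groups at the reacting atoms, as drawn: `CCO[C:4](/[CH:5]=[N:3]/C)=[N+:6]=[N-:7]>>CCO[c:4]1[cH:5][n:3](C)[n:7][n:6]1`.

As drawn, from left to right, this step is a ring closure of an alpha-diazoimine to a 1,2,3-triazole.

On the left stands an open chain. N3 bears a methyl group and is double-bonded to C5, a carbon that carries one hydrogen. C5 is bonded to C4, which bears an ethoxy group through its oxygen and also carries the diazo group. In that group, N6 is bonded to C4 and has the formal positive charge, while N7 is the terminal nitrogen and has the formal negative charge.

The right side is a five-membered ring with three adjacent nitrogens and no formal charges. Its atoms run C4, C5, N3, N7, N6. The one new bond is N3-N7, and it closes the ring. No bond is gone.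

The energies are electronic, in the gas phase; reaction energies are differences between the reactant and the product, each at its lowest located minimum; both levels are run on one set of geometries, from B3LYP-D3(BJ)/def2-SVP.

At M06-2X/def2-TZVP this step's reaction energy is -34.3 kcal/mol; at ωB97M-V/def2-TZVP it is -35.9 kcal/mol, a shift of -1.6 kcal/mol.

Over 92 counted steps of this class, the shift has its median at -2.4 kcal/mol; -2.9 kcal/mol to -1.8 kcal/mol holds eight of ten; among those counted, this step lies over that span.

Given a further step of the class, the reaction energy at ωB97M-V/def2-TZVP is estimated as the one at M06-2X/def2-TZVP less 2.4 kcal/mol, usually to within 0.6 kcal/mol, that span's farthest reach from its median; it is the shift's spread that the margin measures: how near either level comes to the true value is another matter.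

For this step the rule yields -34.3 kcal/mol less 2.4 kcal/mol, that is -36.7 kcal/mol; the calculation at ωB97M-V/def2-TZVP has -35.9 kcal/mol, 0.8 kcal/mol away, outside the margin.

How often such an estimate holds was counted on some computed cases of the class; for further cases it may hold less often.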